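Start with what is drawn. The reactant `[H]/N=[C:5](/[O:2][CH:8](C)[OH:9])[C:1](=C)C` is an imidate. Its carbon C5 carries an imine nitrogen with one hydrogen, the oxygen O2, and the carbon C1. C1 belongs to an isopropenyl group, with a methyl group and a double bond to a methylene end. On the other side O2 is tied to C8, and C8 bears a methyl group, a hydrogen and the hydroxyl oxygen O9 with its hydrogen H9. Going round from C1 through C5, O2, C8 and O9 to H9 gives six atoms, and these six make up the ring at the transition state.

Three products come out of one molecule: `C[CH:8]=[O:9]`, `C=[CH:1]C` and `N=[C:5]=[O:2]`. To get there, C1-H9 forms. O9-H9 breaks, C8-O2 breaks and C5-C1 breaks. C8-O9 rises to a double bond, and C5-O2 rises to a double bond.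

A forecaster who saw only the structures reasoned as follows. It thought the hydroxyl hydrogen acidic enough that its transfer would be the opening motion, so that O9-H9 should change before C1-H9. The forecaster argued that the growing carbonyl group on C8 would push C8-O2 apart with ease. The link between two trigonal carbons, C5-C1, was expected to be the stiff part and to give way afterwards. At the top, the forecaster pictured the hydrogen roughly midway, and C8-O2 was expected to be partly open with C5-C1 still largely whole, which it judged a central position. Because the carbon-carbon cleavage would come behind the rest, the forecaster expected a path in two stages. The forecaster reasoned that stable fragments and three molecules from one should mean a strong driving force, and it expected this to bring the barrier down relative to a plain hydrocarbon case.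

Now to the computed path. Two conventions come in here: barriers are counted from the minimum at the reactant end of the path; unless something else is named they are given in electronic energy, in the gas phase, at B3LYP-D3(BJ)/def2-SVP. Also, the bond orders are of Wiberg's kind, in the IAO basis and the charges are IAO charges.

The place to look is the top of the hill, where H9 sits between O9 and C1 and the two heavy-atom bonds are stretched: at 43% of the stretch of the path in which the bonds change the electronic energy at B3LYP-D3(BJ)/def2-SVP in the gas phase is 53.9 kcal/mol above the minimum at the reactant end of the path, with C1-H9 at 1.29 Å (bond order 0.48), O9-H9 at 1.31 Å (0.34), C8-O2 at 2.06 Å (0.28), C5-C1 at 1.77 Å (0.60). On position, the blind forecast that the transition state would be central holds: judged by how far the bond changes have come, the transition state is central. At that point C8-O2 is further along than C5-C1 at the transition state. Whether the oxygen lets go of H9 before the carbon takes it was the next question, and the blind forecast that O9-H9 would change before C1-H9 along the path has the numbers leaning for it: the bond orders at the transition state put O9-H9 ahead, though the lead is not wide enough on every measure for a firm call. The forecast that the path would run in two stages does not hold: the path has a single stage.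

What does the climb cost? The optimised path has a 53.9 kcal/mol barrier in electronic energy above the minimum at the reactant end of the path at B3LYP-D3(BJ)/def2-SVP in the gas phase. A single-point energy on the same geometries yields a 62.2 kcal/mol barrier in electronic energy above the minimum at the reactant end of the path at ωB97M-V/def2-TZVP//B3LYP-D3(BJ)/def2-SVP in the gas phase. As to the height, the blind forecast of 36.0 kcal/mol for the barrier in electronic energy above the minimum at the reactant end of the path at B3LYP-D3(BJ)/def2-SVP in the gas phase was 17.9 kcal/mol too low.

What remains is the product end, where the thing to check is how far apart the three fragments stand and what is left of the old bonds: at 98% of the stretch of the path in which the bonds change the electronic energy at B3LYP-D3(BJ)/def2-SVP in the gas phase is 15.3 kcal/mol above the minimum at the reactant end of the path, with C1-H9 at 1.08 Å (bond order 0.87), O9-H9 at 1.76 Å (0.05), C8-O2 at 2.39 Å (0.04), C5-C1 at 2.49 Å (0.04).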